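Let us begin at the reactant end of the path, before any bond has started to change. You have two molecules in front of you, an azide and an alkene, and here is the reaction as drawn: `CC(C)[N:9]=[N+:5]=[N-:2].N#CC[CH:1]=[CH2:6]>>CC(C)[N:9]1[N:5]=[N:2][CH2:6][C@@H:1]1CC#N`. As drawn, from left to right, this step is a 1,3-dipolar cycloaddition of an azide to an alkene.

Now read the structures atom by atom. In the azide, N9 carries the isopropyl group, N5 in the middle of the chain bears a formal positive charge, and the terminal N2 bears a formal negative charge. In the alkene, C1 carries the cyanomethyl group, and C6 is the methylene end of the double bond. Turn to the right-hand side. N9 is bonded to C1 and N2 is bonded to C6, so a ring of five atoms closes through N9, N5, N2, C6 and C1. Two bonds form, then: N9-C1 and N2-C6. C1-C6, drawn double on the left, drops to a single bond in the ring. N9-N5 drops to a single bond as well. The cyano group and the isopropyl group are drawn alike on both sides.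

Two things are open for you now: how high the barrier stands, and where the transition state lies along the path. You need two conventions before you walk it. What follows is electronic energy at B3LYP-D3(BJ)/def2-SVP in the gas phase, with each barrier counted from the complex of the two partners, wherever nothing else is named. The bond orders are of Wiberg's kind, in the IAO basis and the charges are IAO charges.

Keep your eye on N9 and C1, and on N2 and C6, the atoms of the two new bonds: the point at 3% of the stretch of the path in which the bonds change has an electronic energy at B3LYP-D3(BJ)/def2-SVP in the gas phase of 8.3 kcal/mol above the complex of the two partners, with 2.52 Å for N9-C1 (bond order 0.06), 2.65 Å for N2-C6 (0.05).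

Where does the transition state lie? 48% of the stretch of the path in which the bonds change lies before the transition state. And how far have the bond changes come there? Judged by how far the bond changes have come at the transition state, 37% on average (under 40% early, over 60% late), the transition state is early; the per cent of the stretch says where it lies on the way, which is another measure. How high is the climb to it? The calculation finds an 18.5 kcal/mol barrier in electronic energy above the complex of the two partners at B3LYP-D3(BJ)/def2-SVP in the gas phase, and right beside it stands a 22.7 kcal/mol barrier in electronic energy above the complex of the two partners at ωB97M-V/def2-TZVP//B3LYP-D3(BJ)/def2-SVP in the gas phase. Along the path the bonds change in one stage.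

N5 stands between N9 and N2 on both sides of the reaction. Then look once more at N9-C1 and N2-C6: the point at 75% of the stretch of the path in which the bonds change has an electronic energy at B3LYP-D3(BJ)/def2-SVP in the gas phase of 8.1 kcal/mol above the complex of the two partners, with 1.86 Å for N9-C1 (bond order 0.68), 1.79 Å for N2-C6 (0.77). The point at 75% of that stretch is not the path's end: its energy stands 29.1 kcal/mol above the minimum at the product end of the path. For the step as a whole, the calculation has a -21.0 kcal/mol reaction energy in electronic energy between the minima at the two ends of the path at B3LYP-D3(BJ)/def2-SVP in the gas phase.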